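Do the two new ring bonds close as one event, or does one wait for the other? The step as drawn is `C1CC1[N+:6](=[CH2:9])[O-:8].CC/[CH:4]=[N:1]/C>>CC[C@H:4]1[O:8][N:6](C2CC2)[CH2:9][N:1]1C`. As drawn, from left to right, this step is a 1,3-dipolar cycloaddition of a nitrone to an imine. Partner A is `[CH2:9]=[N+:6]([O-:8])C1CC1`, which bears N6, O8 and C9, and partner B is `CC/[CH:4]=[N:1]/C`, which bears N1 and C4.

First, what the drawing demands. N6 carries a cyclopropyl ring and the formal positive charge, O8 carries the formal negative charge, and C9 is a methylene end. In the other molecule, C4 bears an ethyl group and N1 bears a methyl group. Two bonds must form, C9-N1 and O8-C4. C9-N6 drops to a single bond, and so does N1-C4. N6-O8 is drawn single on both sides. The product holds a five-membered ring.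

How long are the two new bonds at the saddle point? The optimised structure has 2.05 Å for C9-N1 and 1.96 Å for O8-C4 at the transition state. It is a genuine saddle, with a single imaginary frequency of 422i cm-1. The reacting atoms form a ring of five atoms, and the shape is endo.

To go beyond lengths, a scale is needed: bond orders are Wiberg bond orders in the IAO basis and charges are IAO charges, at B3LYP-D3(BJ)/def2-SVP. How far has each new bond come? C9-N1 stands at 43% of its change in bond order at the transition state, and O8-C4 stands at 46% of its change in bond order. At the transition state, O8-C4 and C9-N1 are about equally far along. One point leaves the rest of the path open, so what happens along it? Along the path O8-C4 and C9-N1 change together, and along the path the bonds change in one stage.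

What of the older bonds, including the one drawn alike on both sides? The same structure has C9-N6 with a bond order of 1.39 at the transition state, N1-C4 with a bond order of 1.45 and N6-O8 with a bond order of 1.13. Where does this point lie between the two ends? This is a central transition state.

Does electron density pass from one molecule to the other? Partner A has given up 0.04 e of charge at the transition state, and partner B has taken up 0.04 e of charge at the transition state. Do the frontier orbitals single out a direction? The gap from the HOMO of partner A to the LUMO of partner B at B3LYP-D3(BJ)/def2-SVP, 6.1 eV, and the gap from the HOMO of partner B to the LUMO of partner A at B3LYP-D3(BJ)/def2-SVP, 5.9 eV, are about the same.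

Only now the energies: the setting, unless another is named: electronic energy, ωB97M-V/def2-TZVP//B3LYP-D3(BJ)/def2-SVP, the gas phase, with a barrier measured from the complex of the two partners. How high is the climb? It comes out as a 20.4 kcal/mol barrier above the complex of the two partners, in electronic energy at ωB97M-V/def2-TZVP//B3LYP-D3(BJ)/def2-SVP in the gas phase. And where does the step end? The calculation closes it with a reaction energy of -20.0 kcal/mol between the minima at the two ends of the path, in electronic energy at ωB97M-V/def2-TZVP//B3LYP-D3(BJ)/def2-SVP in the gas phase.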